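At the reactant end of the path, every bond in question stands as drawn on the left of `COC(C)(C)[C:5]#[CH:3].C1CO[BH:8]O1>>COC(C)(C)[C:5](=[CH2:3])[B:8]1OCCO1`. The step drawn here, read from left to right, is a hydroboration of an alkyne by a free monomeric borane, boron and hydrogen adding to one side over four centres. The alkyne carries one hydrogen on its terminal carbon, C3, which is triply bonded to C5. C5 is joined to a further carbon bearing two methyl groups and a methoxy group, so the two alkyne carbons differ in what they hold. The borane is a five-membered ring of one boron, two oxygens and two carbons. Its boron, B8, bears H8 and the two ring oxygens. On the right of the arrow, B8 is bonded to C5 and the former H8 to C3. C3 is then a methylene end holding the former H8 and its original hydrogen. Reading across the arrow, C5-B8 forms, C3-H8 forms and B8-H8 breaks. C5-C3 is drawn triple on the left and double on the right. The boron ring stays whole on both sides, and so does the carbon bearing the methoxy group. The methoxy oxygen and the two ring oxygens take part in none of the drawn changes. Four atoms carry the drawn change: C3, C5, B8 and H8.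

Unless something else is named, barriers are counted from the complex of the two partners and given in electronic energy, in the gas phase, at B3LYP-D3(BJ)/def2-SVP. Throughout, the bond orders are of Wiberg's kind, in the IAO basis.

In the calculation, the pairs to watch are C5 with B8 and C3 with the former H8: 23% into the stretch of the path in which the bonds change, the electronic energy at B3LYP-D3(BJ)/def2-SVP in the gas phase stands at 24.4 kcal/mol above the complex of the two partners; C5-B8 is 2.21 Å long (bond order 0.21), C3-H8 is 2.21 Å long (0.00), B8-H8 is 1.21 Å long (0.90). Of these bonds, C5-B8 and C3-H8 are the new ones, and B8-H8 is lost.

Where does the transition state lie? 53% of the stretch of the path in which the bonds change lies before the transition state. How far have the forming and breaking bonds come at that transition state? The three forming and breaking bonds have made 33% of their change in bond order at the transition state, on average: by that measure (under 40% early, over 60% late) it is early; where it lies on the way, in per cent of the stretch, is another measure. How high is the transition state? The calculation finds a barrier of 33.3 kcal/mol at B3LYP-D3(BJ)/def2-SVP in the gas phase, in electronic energy, above the complex of the two partners. Beside it stands a barrier of 34.8 kcal/mol at ωB97M-V/def2-TZVP//B3LYP-D3(BJ)/def2-SVP in the gas phase, in electronic energy, above the complex of the two partners. Along the path the bonds change in one stage.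

Past the transition state, where does H8 stand, with B8 on one hand and C3 on the other? Along the computed path, 75% into the stretch of the path in which the bonds change, the electronic energy at B3LYP-D3(BJ)/def2-SVP in the gas phase stands at 13.6 kcal/mol above the complex of the two partners; C5-B8 is 1.57 Å long (bond order 0.81), C3-H8 is 1.18 Å long (0.69), B8-H8 is 1.52 Å long (0.21). The point at 75% of that stretch is not the path's end: its energy stands 61.9 kcal/mol above the minimum at the product end of the path. The calculation gives a -48.3 kcal/mol reaction energy at B3LYP-D3(BJ)/def2-SVP in the gas phase, in electronic energy, between the minima at the two ends of the path.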